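I start from the drawing: `C/[CH:7]=[N+:8](/C)[O-:6].C/[CH:4]=[CH:1]\C1OCCO1>>C[C@@H:7]1[N:8](C)[O:6][C@@H:1](C2OCCO2)[C@H:4]1C`. C7 carries a methyl group. N8 carries a methyl group too, and O6 sits on N8 with the negative charge. C4 carries a methyl group. C1 carries a dioxolane ring, five-membered with two oxygens. The alkene is drawn cis. Two bonds form: C7-C4 and O6-C1. C7-N8 drops to a single bond. C4-C1 drops to a single bond. A new ring of five atoms closes.

The step drawn here, read from left to right, is a 1,3-dipolar cycloaddition of a nitrone to an alkene.

The forecaster reasoned that the alkene lacked an activating acceptor. The forecaster judged the electronic match of the partners to be modest. The forecaster expected the methyl groups and the acetal ring to meet in a tight arrangement at the saddle point. The forecaster concluded that these points would push the barrier up. The forecaster reasoned that two sigma bonds in place of two pi bonds should release a lot of energy. The forecaster expected the three neighbouring substituents of the product to temper that gain. The lost conjugation of the nitrone should temper it further.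

Now I fix my terms: here the level is ωB97M-V/def2-TZVP//B3LYP-D3(BJ)/def2-SVP in the gas phase, energies are told in electronic energy and a barrier is measured from the separated molecules, save where something else is named. The calculation gives a barrier that comes to 15.6 kcal/mol in electronic energy above the separated molecules at ωB97M-V/def2-TZVP//B3LYP-D3(BJ)/def2-SVP in the gas phase. The blind forecast of 16.0 kcal/mol for the barrier in electronic energy above the separated molecules at ωB97M-V/def2-TZVP//B3LYP-D3(BJ)/def2-SVP in the gas phase came out 0.4 kcal/mol too high, which counts as a hit.

Next I change the kind of energy, one term at a time. Zero-point energy is the energy that a molecule's vibrations keep even in their lowest state. With that term included, I have a barrier that comes to 17.6 kcal/mol in electronic energy with zero-point energy above the separated molecules at ωB97M-V/def2-TZVP//B3LYP-D3(BJ)/def2-SVP in the gas phase. Enthalpy comes next, and I write down a barrier that comes to 16.6 kcal/mol in enthalpy above the separated molecules at ωB97M-V/def2-TZVP//B3LYP-D3(BJ)/def2-SVP in the gas phase. Then free energy: I take a barrier that comes to 32.3 kcal/mol in free energy (harmonic, 1 atm) above the separated molecules at ωB97M-V/def2-TZVP//B3LYP-D3(BJ)/def2-SVP in the gas phase. I turn to the low modes and note a barrier that comes to 32.1 kcal/mol in free energy (low modes after Grimme, 1 atm) above the separated molecules at ωB97M-V/def2-TZVP//B3LYP-D3(BJ)/def2-SVP in the gas phase. The standard state is the remaining choice. The harmonic treatment there leaves me with a barrier that comes to 30.4 kcal/mol in free energy (harmonic, 1 M) above the separated molecules at ωB97M-V/def2-TZVP//B3LYP-D3(BJ)/def2-SVP in the gas phase. The low-mode treatment there stands at a barrier that comes to 30.2 kcal/mol in free energy (low modes after Grimme, 1 M) above the separated molecules at ωB97M-V/def2-TZVP//B3LYP-D3(BJ)/def2-SVP in the gas phase.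

Now I keep the geometries and change the level. The barrier in electronic energy above the separated molecules in the gas phase, always with the saddle point and the minima on both sides as optimised at B3LYP-D3(BJ)/def2-SVP, comes to 7.2 kcal/mol at B3LYP-D3(BJ)/def2-SVP, 15.7 kcal/mol at B3LYP-D3(BJ)/def2-TZVP, 13.3 kcal/mol at M06-2X/6-311+G(d,p), 16.5 kcal/mol at M06-2X/def2-TZVP and 15.6 kcal/mol at ωB97M-V/def2-TZVP. I take the shifts one at a time. With B3LYP-D3(BJ)/def2-SVP as the reference, B3LYP-D3(BJ)/def2-TZVP//B3LYP-D3(BJ)/def2-SVP gives a barrier, counted from the separated molecules, that is 8.5 kcal/mol higher, in electronic energy in the gas phase. Next, with B3LYP-D3(BJ)/def2-SVP as the reference, M06-2X/6-311+G(d,p)//B3LYP-D3(BJ)/def2-SVP gives a barrier, counted from the separated molecules, that is 6.1 kcal/mol higher, in electronic energy in the gas phase. And then, with B3LYP-D3(BJ)/def2-SVP as the reference, M06-2X/def2-TZVP//B3LYP-D3(BJ)/def2-SVP gives a barrier, counted from the separated molecules, that is 9.3 kcal/mol higher, in electronic energy in the gas phase.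

That leaves the question of where the step leads. I start with a -17.7 kcal/mol reaction energy in electronic energy between the minima at the two ends of the path at B3LYP-D3(BJ)/def2-SVP in the gas phase. Then I write a -23.1 kcal/mol reaction energy in electronic energy between the minima at the two ends of the path at ωB97M-V/def2-TZVP//B3LYP-D3(BJ)/def2-SVP in the gas phase. The step also has a -33.5 kcal/mol reaction energy in electronic energy between the separate, relaxed molecules of the two sides at ωB97M-V/def2-TZVP//B3LYP-D3(BJ)/def2-SVP in the gas phase. The blind forecast of -26.0 kcal/mol for the reaction energy in electronic energy between the separate, relaxed molecules of the two sides at ωB97M-V/def2-TZVP//B3LYP-D3(BJ)/def2-SVP in the gas phase came out 7.5 kcal/mol too high.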